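I start with what is drawn: `Cc1ccc(C[C:9]#[CH:5])cc1.C[BH:3]C>>Cc1ccc(C/[CH:9]=[CH:5]/[B:3](C)C)cc1`. C5 is the terminal carbon of the triple bond, and it carries one hydrogen. C9 is the inner carbon of that triple bond. It carries a methylene group, and that methylene joins a benzene ring with a methyl group at the para position. B3 sits in the second molecule, with two methyl groups and H3 on it. That settles what stands on the reacting atoms.

Now the bonds. Two bonds form: C5-B3 and C9-H3. One bond breaks: B3-H3. C5-C9 is drawn triple on the left and double on the right. So B3 ends up on C5, and H3 ends up on C9.

As drawn, from left to right, this step is a hydroboration of an alkyne by a free monomeric borane, boron and hydrogen adding to one side over four centres.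

Now the expectations, one at a time. The forecaster pictured the empty orbital on boron reaching for the pi system of the alkyne. It judged the height of the barrier from that accessible orbital and the open alkyne terminus. The forecaster expected a single transition state with no intermediate, so the path should run in one stage. That transition state should sit centrally, midway between the two ends of the path. The forecaster reasoned that the hydride would have to leave boron before arriving at carbon, so B3-H3 should change before C9-H3.

I commit to the path now, and I fix my terms. Barriers are counted from the complex of the two partners; unless something else is named they are given in electronic energy, in the gas phase, at B3LYP-D3(BJ)/def2-SVP. Bond orders are Wiberg bond orders in the IAO basis.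

I walk from the reactant end. I check C5-B3, C9-H3 and B3-H3 on the climb, and at 25% of the stretch of the path in which the bonds change the electronic energy at B3LYP-D3(BJ)/def2-SVP in the gas phase is 4.8 kcal/mol above the complex of the two partners, with C5-B3 at 1.88 Å (bond order 0.43), C9-H3 at 2.08 Å (0.05), B3-H3 at 1.23 Å (0.86).

Where does the transition state lie? The transition state lies at 33% of the stretch of the path in which the bonds change. The blind forecast that the transition state would be central does not hold: the three forming and breaking bonds have made 27% of their change in bond order at the transition state, on average: by that measure (under 40% early, over 60% late) it is early; where it lies on the way, in per cent of the stretch, is another measure.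

How high is it? The calculation gives a barrier in electronic energy above the complex of the two partners at ωB97M-V/def2-TZVP//B3LYP-D3(BJ)/def2-SVP in the gas phase that comes to 6.2 kcal/mol. The same climb comes out as a barrier in electronic energy above the complex of the two partners at B3LYP-D3(BJ)/def2-SVP in the gas phase that comes to 5.4 kcal/mol. The blind forecast of 9.0 kcal/mol for the barrier in electronic energy above the complex of the two partners at B3LYP-D3(BJ)/def2-SVP in the gas phase lies 3.6 kcal/mol over the calculated value.

As for the shape of the whole path, the blind forecast that the path would run in one stage holds: the path has a single stage.

Do C5-B3 and C9-H3 change together or one after the other? Along the path C5-B3 changes before C9-H3. Next pair, B3-H3 and C9-H3: the blind forecast that B3-H3 would change before C9-H3 along the path stays open: the calculation does not settle it.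

I return to all three bonds, C5-B3, C9-H3 and B3-H3, and at 76% of the stretch of the path in which the bonds change the electronic energy at B3LYP-D3(BJ)/def2-SVP in the gas phase is 20.5 kcal/mol below the complex of the two partners, with C5-B3 at 1.58 Å (bond order 0.94), C9-H3 at 1.13 Å (0.81), B3-H3 at 1.78 Å (0.11). At 76% of that stretch the path is not yet at its end: the energy there lies 28.4 kcal/mol above the minimum at the product end of the path. The step has a reaction energy in electronic energy between the minima at the two ends of the path at B3LYP-D3(BJ)/def2-SVP in the gas phase that comes to -48.9 kcal/mol.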